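`[H]/[N:7]=[C:6](\N)C(=C)[CH:9]([OH:1])[CH3:8]`

Note to self on the ring where everything happens: at the saddle point the reacting atoms close a ring of six, namely H8, C8, C9, O1, C6 and N7. The starting material is `[H]/[N:7]=[C:6](\N)C(=C)[CH:9]([OH:1])[CH3:8]`. Reading it as drawn: C9 carries the hydroxyl oxygen O1 and the methyl carbon C8, and H8 is one of the hydrogens on C8. Across the methylene-bearing carbon sits C6, which is doubly bonded to the imine nitrogen N7 and also holds an amino group.

The product is `C=C([C:6](N)([NH2:7])[OH:1])[CH:9]=[CH2:8]`. Going round the ring bond by bond: C8-H8 breaks. N7-H8 forms. C9-O1 breaks. C6-O1 forms. C9-C8 rises to a double bond, which leaves a vinyl group next to the methylene unit. C6-N7 drops to a single bond. In the product, C6 bears two amino groups and the hydroxyl group. Two bonds break, two bonds form, and the hydroxyl group has moved from C9 to C6 while a hydrogen went from carbon to nitrogen.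

Questions to carry forward. How high is the barrier for a step that shifts both a hydrogen and a hydroxyl group through one ring? And what does that number become when the structures stay as they are and only the level is changed?

Convention before any energy: unless something else is named, an energy here is an electronic energy at B3LYP-D3(BJ)/def2-SVP in the gas phase, and a barrier is counted from the minimum at the reactant end of the path. The saddle point and both minima were optimised at B3LYP-D3(BJ)/def2-SVP, and every other level is a single point on those structures.

At the geometry's own level the step has a 72.1 kcal/mol barrier in electronic energy above the minimum at the reactant end of the path at B3LYP-D3(BJ)/def2-SVP in the gas phase. The two ends of the path are separated by an 18.4 kcal/mol reaction energy in electronic energy between the minima at the two ends of the path at B3LYP-D3(BJ)/def2-SVP in the gas phase.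

Now the other levels, starting with the one nearest in name. The next single point yields a 73.1 kcal/mol barrier in electronic energy above the minimum at the reactant end of the path at B3LYP/def2-SVP//B3LYP-D3(BJ)/def2-SVP in the gas phase. For that pair, in electronic energy in the gas phase, the change from B3LYP-D3(BJ)/def2-SVP to B3LYP/def2-SVP//B3LYP-D3(BJ)/def2-SVP moves the barrier, counted from the minimum at the reactant end of the path, by 1.0 kcal/mol, which counts as about the same. Its energy of reaction comes out as an 18.5 kcal/mol reaction energy in electronic energy between the minima at the two ends of the path at B3LYP/def2-SVP//B3LYP-D3(BJ)/def2-SVP in the gas phase.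

Then the two levels with another basis set. One of them returns a 76.2 kcal/mol barrier in electronic energy above the minimum at the reactant end of the path at M06-2X/def2-TZVP//B3LYP-D3(BJ)/def2-SVP in the gas phase. Against the starting level, in electronic energy in the gas phase, the change from B3LYP-D3(BJ)/def2-SVP to M06-2X/def2-TZVP//B3LYP-D3(BJ)/def2-SVP raises the barrier, counted from the minimum at the reactant end of the path, by 4.1 kcal/mol. Between the two minima it puts a 15.2 kcal/mol reaction energy in electronic energy between the minima at the two ends of the path at M06-2X/def2-TZVP//B3LYP-D3(BJ)/def2-SVP in the gas phase.

The remaining single point has a 72.6 kcal/mol barrier in electronic energy above the minimum at the reactant end of the path at ωB97M-V/def2-TZVP//B3LYP-D3(BJ)/def2-SVP in the gas phase, along with a 14.9 kcal/mol reaction energy in electronic energy between the minima at the two ends of the path at ωB97M-V/def2-TZVP//B3LYP-D3(BJ)/def2-SVP in the gas phase. To close the list, in electronic energy in the gas phase, the change from B3LYP-D3(BJ)/def2-SVP to ωB97M-V/def2-TZVP//B3LYP-D3(BJ)/def2-SVP moves the barrier, counted from the minimum at the reactant end of the path, by 0.5 kcal/mol, which counts as about the same.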